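A: The bonds to be made and broken stand in the reaction as drawn, `[H]/[N:9]=[N:1]\[NH:2][C:8](C)(C)[CH3:7]>>C[C-:8](C)/[NH+:2]=[N:1]\[NH:9][CH3:7]`. C7-N9 forms and C8-C7 breaks. N1-N9 drops to a single bond, and N1-N2 rises to a double bond.

B: Which group is on the move?

A: C8 carries three methyl carbons in the reactant. C7 is one of them, and the other two stay on C8. It has to travel from one end of the chain C8, N2, N1, N9 to the other, and it ends on N9, which also keeps its hydrogen.

B: And C8-N2?

A: It is drawn single on both sides. The drawn product carries a formal plus charge on N2 and a formal minus charge on C8, while the drawn reactant has no formal charges.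

B: Where was the saddle point located?

A: The saddle point and the minima on both sides were optimised at B3LYP-D3(BJ)/def2-SVP, in gas phase. Every other level here is a single point on those geometries.

B: Then two questions are open. How high is the saddle point above the reactant, and how far does that figure differ from level to level?

A: Barriers are counted from the minimum at the reactant end of the path; unless something else is named they are given in electronic energy, in the gas phase, at B3LYP-D3(BJ)/def2-SVP. The level of the optimisation itself gives a barrier in electronic energy above the minimum at the reactant end of the path at B3LYP-D3(BJ)/def2-SVP in the gas phase that comes to 75.6 kcal/mol.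

B: And what does the product end of the path cost?

A: Behind the saddle point comes a reaction energy of 25.5 kcal/mol in electronic energy between the minima at the two ends of the path at B3LYP-D3(BJ)/def2-SVP in the gas phase.

B: What does the next level by name, B3LYP/def2-SVP, give?

A: On those geometries the calculation delivers a barrier in electronic energy above the minimum at the reactant end of the path at B3LYP/def2-SVP//B3LYP-D3(BJ)/def2-SVP in the gas phase that comes to 76.2 kcal/mol. For the two ends it gives a reaction energy of 23.7 kcal/mol in electronic energy between the minima at the two ends of the path at B3LYP/def2-SVP//B3LYP-D3(BJ)/def2-SVP in the gas phase. Going from B3LYP-D3(BJ)/def2-SVP to B3LYP/def2-SVP//B3LYP-D3(BJ)/def2-SVP, in electronic energy in the gas phase, moves the barrier, counted from the minimum at the reactant end of the path, by 0.7 kcal/mol, which counts as about the same.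

B: Now a different name and a different basis set: what about M06-2X/def2-TZVP?

A: On the same geometries the calculation brings a barrier in electronic energy above the minimum at the reactant end of the path at M06-2X/def2-TZVP//B3LYP-D3(BJ)/def2-SVP in the gas phase that comes to 82.1 kcal/mol. Beside it stands a reaction energy of 29.6 kcal/mol in electronic energy between the minima at the two ends of the path at M06-2X/def2-TZVP//B3LYP-D3(BJ)/def2-SVP in the gas phase. Going from B3LYP-D3(BJ)/def2-SVP to M06-2X/def2-TZVP//B3LYP-D3(BJ)/def2-SVP, in electronic energy in the gas phase, raises the barrier, counted from the minimum at the reactant end of the path, by 6.6 kcal/mol.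

B: What are the two figures for ωB97M-V/def2-TZVP?

A: On those geometries the calculation yields a barrier in electronic energy above the minimum at the reactant end of the path at ωB97M-V/def2-TZVP//B3LYP-D3(BJ)/def2-SVP in the gas phase that comes to 82.8 kcal/mol. With it comes a reaction energy of 32.0 kcal/mol in electronic energy between the minima at the two ends of the path at ωB97M-V/def2-TZVP//B3LYP-D3(BJ)/def2-SVP in the gas phase. Going from B3LYP-D3(BJ)/def2-SVP to ωB97M-V/def2-TZVP//B3LYP-D3(BJ)/def2-SVP, in electronic energy in the gas phase, raises the barrier, counted from the minimum at the reactant end of the path, by 7.3 kcal/mol.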